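Start with what is drawn. The open-chain reactant `O=[C:3]=[C:7](O)[CH:5]=[CH2:4]` is a chain of four carbons. C3 is the ketene carbon and carries the terminal oxygen. Its neighbour C7 bears the hydroxy group. C7 is joined to C5, which carries one hydrogen, and the chain ends in the methylene carbon C4. The product `O=[C:3]1[C:7](O)=[CH:5][CH2:4]1` has these same four carbons in a four-membered ring, with the carbonyl oxygen still on C3 and the hydroxy group still on C7.

To get from one drawing to the other, a new bond C4-C3 forms. The bond C7-C3 drops to a single bond, C7-C5 rises to a double bond, and C5-C4 drops to a single bond. No bond breaks.

What would one expect from the drawings alone? The forecaster reasoned that a step with a single new bond and nothing lost has no need of an intermediate, so the path should run in one go. The forecaster thought that the cost of the step would come from making the small ring and from twisting the chain, and that the hydroxy group on C7 should shift the barrier only slightly. The forecaster argued that the cost of the ring would build up gradually, and it expected the top of the path to lie in the middle between the two ends.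

Now to the computed path, walked from the open chain toward the ring. For all energies that come next, the level is B3LYP-D3(BJ)/def2-SVP in the gas phase and the energies are given in electronic energy, unless something else is named; a barrier is counted from the minimum at the reactant end of the path. For the bonding, charges are IAO charges and bond orders are Wiberg bond orders in the IAO basis.

The thing to watch throughout is the gap between the two chain ends, C4 and C3. At the start of the bond changes the two ends already face each other: 4% into the stretch of the path in which the bonds change, the electronic energy at B3LYP-D3(BJ)/def2-SVP in the gas phase stands at 9.4 kcal/mol above the minimum at the reactant end of the path; C4-C3 is 2.51 Å long (bond order 0.12).

How high does the path go from here? The top of the climb is a 20.0 kcal/mol barrier in electronic energy above the minimum at the reactant end of the path at B3LYP-D3(BJ)/def2-SVP in the gas phase. A second energy on the same geometries gives a 21.6 kcal/mol barrier in electronic energy above the minimum at the reactant end of the path at ωB97M-V/def2-TZVP//B3LYP-D3(BJ)/def2-SVP in the gas phase. On the height, the blind forecast of 23.0 kcal/mol for the barrier in electronic energy above the minimum at the reactant end of the path at B3LYP-D3(BJ)/def2-SVP in the gas phase lies 3.0 kcal/mol over the calculated value.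

Where along the bond changes does that top sit? In the calculation, the transition state comes at 40% of the stretch of the path in which the bonds change. The blind forecast that the transition state would be central does not hold: judged by how far the bond changes have come, the transition state is early.

Beyond the top, keep looking at the same pair of atoms, now as a bond of the ring. Close to the product end, 97% into the stretch of the path in which the bonds change, the electronic energy at B3LYP-D3(BJ)/def2-SVP in the gas phase stands at 2.9 kcal/mol below the minimum at the reactant end of the path; C4-C3 is 1.67 Å long (bond order 0.87).

Regarding the shape of the path, the blind forecast that the path would run in one stage holds: the path has a single stage.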